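`Cc1cccc([C:9]#[N+:4][S-:1])c1.C[C:6]#[CH:3]`

Take the bonds that have to be made, C9-C3 and S1-C6, and read them off the reaction as drawn: `Cc1cccc([C:9]#[N+:4][S-:1])c1.C[C:6]#[CH:3]>>Cc1cccc(-[c:9]2[n:4][s:1][c:6](C)[cH:3]2)c1`. The step drawn here, read from left to right, is a 1,3-dipolar cycloaddition of a nitrile sulfide to an alkyne.

What are the two partners? On the left you have the nitrile sulfide, `Cc1cccc([C:9]#[N+:4][S-:1])c1`: a chain of three atoms, C9, N4 and S1, with a triple bond between C9 and N4 and a single bond from N4 to S1. N4 carries the formal positive charge and S1 the formal negative charge. C9 bears a benzene ring, and that ring has a methyl group meta to C9. The second partner is propyne, `[CH:3]#[C:6]C`, with its triple bond between C3 and C6. C3 is the end carbon of the alkyne and bears one hydrogen; C6 bears a methyl group.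

Which end of the alkyne goes where? As drawn, C3 joins C9 and C6 joins S1, so you have two bonds that form, C9-C3 and S1-C6. Is any bond broken outright? None is: C9-N4 gives up its triple bond, C3-C6 gives up its triple bond, and each pair of atoms stays bonded.

What do you have at the end? A new five-membered isothiazole ring of C9, N4, S1, C6 and C3. In it C9 bears the methyl-substituted benzene ring, C3 its hydrogen and C6 its methyl group, and neither N4 nor S1 carries a formal charge.

On geometries from B3LYP-D3(BJ)/def2-SVP throughout: electronic energies in the gas phase, with barriers from the separated molecules. The barrier of this step: 8.1 kcal/mol at B3LYP-D3(BJ)/def2-SVP; 10.4 kcal/mol at B3LYP-D3(BJ)/def2-TZVP; the move, +2.3 kcal/mol. The class's own record, 298 steps computed alike: a median move of +2.4 kcal/mol, eight of ten from +1.8 kcal/mol to +3.4 kcal/mol: this step lies inside that span. The barrier at B3LYP-D3(BJ)/def2-SVP with the class's median added came within 1.0 kcal/mol of the barrier at B3LYP-D3(BJ)/def2-TZVP in eight of ten or more of these steps: allow for as much on a next step of the class. For this step too the sum came within the allowance: 10.5 kcal/mol, 0.1 kcal/mol from its barrier at B3LYP-D3(BJ)/def2-TZVP.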